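On seeing `C[S:4]Cc1ccc(Cl)cc1.C[CH:8](C)[Br:2]>>C[S@@+:4](Cc1ccc(Cl)cc1)[CH:8](C)C.[Br-:2]` the forecaster reasoned that S4 would attack C8 and expel bromide. As drawn, from left to right, this step is a bimolecular alkylation of a sulfide by an alkyl halide to a sulfonium salt. Partner A is `C[S:4]Cc1ccc(Cl)cc1`, which bears S4, and partner B is `C[CH:8](C)[Br:2]`, which bears Br2 and C8.

The drawn structures fix the bookkeeping. S4 carries a methyl group and a benzyl group with a chlorine para on its ring, while C8 carries two methyl groups, a hydrogen and Br2. S4-C8 forms and C8-Br2 breaks. Sulfur has two carbon neighbours in partner A and three in the product, where it bears the formal positive charge. Bromine has one carbon neighbour in partner B and none in the product, where it stands as an anion. Two neutral molecules go in, and a sulfonium cation and a bromide anion come out. The benzene ring and its chlorine stay outside the bonds that change.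

The forecaster judged S4 to be a tempered nucleophile. It reasoned that the benzyl group would withdraw a little electron density from sulfur, and that the para chlorine would weaken the donor ability of the ring further. The forecaster expected the two methyl groups on C8 to hinder the backside approach of sulfur. The forecaster concluded that the barrier should lie above that of a simple methyl transfer. The forecaster pictured a balanced transition state, central on the path. The forecaster expected S4-C8 and C8-Br2 to have the same distance at that point.

Energies come next, and they need a convention. What follows is free energy (harmonic, 1 M) at ωB97M-V/def2-TZVP on geometries from B3LYP-D3(BJ)/ma-def2-SVP (with p functions on hydrogen) in a conductor-like polarizable continuum model of acetonitrile wherever nothing else is named, with each barrier counted from the complex of the two partners; the geometries were optimised in that medium too. What does the medium do to the climb? Going from the gas phase to a conductor-like polarizable continuum model of dichloromethane at B3LYP-D3(BJ)/ma-def2-SVP (with p functions on hydrogen), both on the geometries optimised in a conductor-like polarizable continuum model of acetonitrile, in electronic energy, lowers the barrier, counted from the separated molecules, by 9.0 kcal/mol. Likewise, going from the gas phase to a conductor-like polarizable continuum model of acetonitrile at B3LYP-D3(BJ)/ma-def2-SVP (with p functions on hydrogen), both on the geometries optimised in a conductor-like polarizable continuum model of acetonitrile, in electronic energy, lowers the barrier, counted from the separated molecules, by 10.3 kcal/mol. For the third medium, going from the gas phase to a conductor-like polarizable continuum model of water at B3LYP-D3(BJ)/ma-def2-SVP (with p functions on hydrogen), both on the geometries optimised in a conductor-like polarizable continuum model of acetonitrile, in electronic energy, lowers the barrier, counted from the separated molecules, by 10.5 kcal/mol.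

How high is the climb from the complex of the two partners, and how much does the functional matter? With the saddle point and the minima on both sides kept as optimised at B3LYP-D3(BJ)/ma-def2-SVP (with p functions on hydrogen), the barrier in free energy (harmonic, 1 M) above the complex of the two partners in a conductor-like polarizable continuum model of acetonitrile comes to 16.2 kcal/mol at B3LYP-D3(BJ)/ma-def2-SVP (with p functions on hydrogen), 16.6 kcal/mol at B3LYP-D3(BJ)/def2-TZVP, 20.4 kcal/mol at PBE0-D3(BJ)/def2-TZVP, 23.2 kcal/mol at ωB97X-D/def2-TZVP and 22.5 kcal/mol at ωB97M-V/def2-TZVP. The blind forecast of 25.0 kcal/mol for the barrier in free energy (harmonic, 1 M) above the complex of the two partners at ωB97M-V/def2-TZVP//B3LYP-D3(BJ)/ma-def2-SVP (with p functions on hydrogen) in a conductor-like polarizable continuum model of acetonitrile lies 2.5 kcal/mol over the calculated value. The step as a whole comes out with a reaction energy of -6.1 kcal/mol in free energy (harmonic, 1 M) between the minima at the two ends of the path at ωB97M-V/def2-TZVP//B3LYP-D3(BJ)/ma-def2-SVP (with p functions on hydrogen) in a conductor-like polarizable continuum model of acetonitrile.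

How long are the two bonds at the saddle point? The path terminates in an S4-C8 distance of 1.86 Å at the product end of the path. The optimised saddle point shows an S4-C8 distance of 2.68 Å at the transition state. The forecast of 2.50 Å for S4-C8 is 0.18 Å shorter than the calculated value. The bond to bromine is the other half of the question. The path opens with a C8-Br2 distance of 2.03 Å at the reactant end of the path. The saddle point has a C8-Br2 distance of 2.70 Å at the transition state. The forecast of 2.50 Å for C8-Br2 is 0.20 Å shorter than the calculated value.

Distances are one measure, and electron counts are another. By bond order is meant the Wiberg bond order in the IAO basis, by charge the IAO charge, at B3LYP-D3(BJ)/ma-def2-SVP (with p functions on hydrogen). How much charge has moved by the saddle point? The calculation assigns 0.04 e on S4 at the reactant end of the path and 0.20 e on S4 at the transition state. The carbon in the middle has -0.06 e on C8 at the reactant end of the path and 0.10 e on C8 at the transition state. On the bromine side stand -0.19 e on Br2 at the reactant end of the path and -0.72 e on Br2 at the transition state. Partner A has given up 0.23 e of charge at the transition state, and partner B has taken up 0.23 e of charge at the transition state.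

How far has each bond come? The saddle point shows S4-C8 with a bond order of 0.28 at the transition state and C8-Br2 with a bond order of 0.35. S4-C8 has covered 30% of the way to its product bond order, and C8-Br2 has covered 62% of the way to its product bond order. C8-Br2 is further along than S4-C8 at the transition state. The two forming and breaking bonds have made 46% of their change in bond order on average at the transition state. Along the path the bonds change in one stage. As for the position of the saddle point on the path, the blind forecast that the transition state would be central holds: the transition state is central.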